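`O=[C:4]1[C@H:7]2C[C@H](c3ccco3)[C@H:9]([CH:1]=[CH:3]2)[O:6]1`

The bonds at stake are C7-C4 and C9-O6, as labelled in `O=[C:4]1[C@H:7]2C[C@H](c3ccco3)[C@H:9]([CH:1]=[CH:3]2)[O:6]1>>O=[C:4]=[O:6].c1coc([C@H]2C[CH:7]=[CH:3][CH:1]=[CH:9]2)c1`. The step drawn here, read from left to right, is a retro-Diels-Alder loss of carbon dioxide from the bicyclic adduct of a 2-pyrone and an alkene. In the reactant, C7 and C9 are the two bridgehead carbons, each bearing one hydrogen, and three two-atom bridges join them. One bridge is the lactone unit of C4 and O6, with C4 also carrying the carbonyl oxygen; the second is the alkene carbons C3 and C1; the third is a methylene carbon and a methine carbon that bears a furan ring through the furan carbon next to its oxygen. C7 is bonded to C4, C3 and the methylene carbon, and C9 to O6, C1 and the methine carbon. C7-C4 and C9-O6 break, and O6-C4 rises to a double bond in carbon dioxide. C7-C3 and C1-C9 each rise to a double bond, and C3-C1 drops to a single bond. The other product is a six-membered carbocycle, a cyclohexadiene in which the methylene carbon stands on C7 and the furan-bearing methine carbon stands on C9. A solvent model enters by single points alone, on the geometries optimised in the gas phase; every barrier is taken from the reactant at its lowest located minimum; all barriers rest on electronic energies from B3LYP-D3(BJ)/def2-SVP. In a conductor-like polarizable continuum model of acetonitrile this step's barrier is 30.3 kcal/mol; in the SMD (solvation model based on density) continuum model of acetonitrile it is 30.7 kcal/mol; the shift with the change of model is +0.4 kcal/mol. Across the 400 steps counted in this class, the shift of the barrier has +0.3 kcal/mol as its median and +0.1 kcal/mol to +0.4 kcal/mol as the span of eight in ten; this step is one of the counted; it lies at the upper edge of that span. If a further step of this class is in question, the barrier in the conductor-like model of acetonitrile plus 0.3 kcal/mol serves as the estimate of the one in the SMD model of acetonitrile, plus or minus 0.2 kcal/mol (so far does the span reach from its median); no error of a continuum model is in that margin, only the spread of the shift; with 0.2 kcal/mol of margin on 0.3 kcal/mol, eight cases of ten share the sign of the shift, while its size runs from +0.1 kcal/mol to +0.4 kcal/mol. With this step's own numbers the rule reads 30.3 kcal/mol plus 0.3 kcal/mol, or 30.6 kcal/mol; the calculation in the SMD model of acetonitrile gives 30.7 kcal/mol; the two lie 0.1 kcal/mol apart, inside the margin; with nothing added the gap would be 0.4 kcal/mol.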